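`O=[c:5]1[o:9][n:1][c:8](-[c:7]2ccc(-c3c(F)c(F)c(F)c(F)c3F)o2)[o:3]1`

In the five-membered ring of the reactant, the carbonyl carbon C5 sits between two ring oxygens, O9 and O3. O9 is bound to the ring nitrogen N1, and O3 to C8. C8 also carries a furan ring through its carbon C7, and the other carbon next to the furan oxygen bears a pentafluorophenyl group. N1 is joined to O9 and C8 and carries no other group.

The reaction as drawn is `O=[c:5]1[o:9][n:1][c:8](-[c:7]2ccc(-c3c(F)c(F)c(F)c(F)c3F)o2)[o:3]1>>O=[C:5]=[O:9].Fc1c(F)c(F)c(-c2cc[c:7]([N:1]=[C:8]=[O:3])o2)c(F)c1F`.

As drawn, from left to right, this step is a loss of carbon dioxide from a dioxazolone to an isocyanate (the Lossen type).

Of the bonds that change as drawn, C7-N1 forms, while C7-C8, N1-O9 and C5-O3 break. C5 leaves with O9 as carbon dioxide, and N1, C8 and O3 form the isocyanate group on the furan ring.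

The forecaster reasoned that N1-O9 would be the weak link of the ring. It expected C5-O3 to give way next as carbon dioxide departed, and it expected the furan ring to migrate from C8 to N1 once the ring had opened. The forecaster pictured two stages on the path: ring cleavage with loss of carbon dioxide, then the migration. The forecaster reasoned that the bridging geometry of the shift would loosen C7-C8 before C7-N1 was established. The forecaster judged that a saddle point with the ring partly opened and the migration not yet begun would lie centrally. The forecaster reasoned that these rings would need heating yet decompose readily, and it guessed a barrier from that.

The setting, unless another is named: electronic energy, B3LYP-D3(BJ)/def2-SVP, the gas phase, with a barrier measured from the minimum at the reactant end of the path. The bond orders are of Wiberg's kind, in the IAO basis and the charges are IAO charges.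

The atoms to watch are C7 and N1, along with the ring bonds N1-O9 and C5-O3. Once 1% of the stretch of the path in which the bonds change lies behind, the electronic energy at B3LYP-D3(BJ)/def2-SVP in the gas phase has come to 10.3 kcal/mol above the minimum at the reactant end of the path; C7-N1 measures 2.35 Å (bond order 0.02), C7-C8 measures 1.48 Å (1.01), N1-O9 measures 1.46 Å (0.95), C5-O3 measures 1.50 Å (0.85).

Where does the transition state lie? The transition state is reached at 33% of the stretch of the path in which the bonds change. The blind forecast that the transition state would be central holds: the four forming and breaking bonds have made 43% of their change in bond order at the transition state, on average: by that measure (under 40% early, over 60% late) it is central; where it lies on the way, in per cent of the stretch, is another measure.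

Do the bonds change together or one after the other? Along the path N1-O9 changes before C7-N1, and along the path C5-O3 changes before C7-C8. On the course of the reaction, the blind forecast that the path would run in two stages does not hold: along the path the bonds change in one stage. At the transition state, C7-C8 and C7-N1 are about equally far along. On the two bonds at C7, the blind forecast that C7-C8 would change before C7-N1 along the path has the numbers leaning against it: the bond orders later on the path put C7-N1 ahead, though not by enough on every measure for a firm call.

How high is the climb? The calculation gives a barrier of 43.0 kcal/mol above the minimum at the reactant end of the path, in electronic energy at ωB97M-V/def2-TZVP//B3LYP-D3(BJ)/def2-SVP in the gas phase. Along the path itself the figure is a barrier of 39.5 kcal/mol above the minimum at the reactant end of the path, in electronic energy at B3LYP-D3(BJ)/def2-SVP in the gas phase. The blind forecast of 32.0 kcal/mol for the barrier in electronic energy above the minimum at the reactant end of the path at B3LYP-D3(BJ)/def2-SVP in the gas phase turned out 7.5 kcal/mol too low.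

Back on the path, the bond to look at is C7-N1, with C7-C8 beside it. Once 75% of the stretch of the path in which the bonds change lies behind, the electronic energy at B3LYP-D3(BJ)/def2-SVP in the gas phase has come to 2.5 kcal/mol above the minimum at the reactant end of the path; C7-N1 measures 1.49 Å (bond order 0.85), C7-C8 measures 1.70 Å (0.38), N1-O9 measures 2.56 Å (0.00), C5-O3 measures 2.45 Å (0.02). From the point at 75% of that stretch the energy has 52.6 kcal/mol yet to fall to the minimum at the product end of the path. The step as drawn has a reaction energy that comes to -50.1 kcal/mol between the minima at the two ends of the path, in electronic energy at B3LYP-D3(BJ)/def2-SVP in the gas phase.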